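`Oc1ccc([C@H:1]2[CH:9]=[CH:6][CH2:2]2)cc1`

A para-hydroxyphenyl group sits on C1, which also bears one hydrogen, while its neighbour C2 is a methylene with two hydrogens and no group, and C9 and C6 each bear one hydrogen. The step as drawn: `Oc1ccc([C@H:1]2[CH:9]=[CH:6][CH2:2]2)cc1>>Oc1ccc(/[CH:1]=[CH:9]/[CH:6]=[CH2:2])cc1`. The step drawn here, read from left to right, is an electrocyclic ring opening of a cyclobutene.

The molecule on the left is a phenol with a carbocycle on the para position. That carbocycle has four carbons and one double bond. Going round it, C1 is bonded to C9, C9 is double-bonded to C6, C6 is bonded to C2, and C2 is bonded back to C1. C1 is the one stereocentre in the molecule, and it is drawn with a defined configuration. The hydroxyl group stands on the aromatic ring, opposite the carbon that carries C1, and none of the changing bonds touches that group or the aromatic ring. The aryl group therefore sits directly on one end of the ring bond that is lost, and the other end of that bond, C2, carries only its two hydrogens. Nothing enters or leaves: one molecule stands on each side of the arrow, with the same atoms.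

Four bonds change, all of them among C1, C9, C6 and C2, and no new bond forms between atoms that were unconnected. C1-C2 breaks. C1-C9 rises to a double bond. C6-C2 rises to a double bond. C9-C6 drops to a single bond. What is new on the right is an open-chain diene in place of the ring: C1 is now a vinylic carbon bearing the aryl group and one hydrogen, no longer a stereocentre, with the aryl group and C6 drawn trans across its double bond, and C2 is now a terminal methylene.

B3LYP-D3(BJ)/def2-SVP for energies, geometries and harmonic frequencies alike, an ideal gas at 298.15 K and 1 atm; in this class one molecule passes through the saddle point, and barriers count from the reactant at its lowest located minimum. From electronic to Gibbs free energy a barrier adds three changes: zero-point energy, thermal enthalpy, and entropy times minus the temperature. The barrier goes from 26.5 kcal/mol in electronic energy to 25.2 kcal/mol in free energy: by -1.3 kcal/mol. 208 reactions counted for the class: a median correction of -1.8 kcal/mol, four in five between -2.5 kcal/mol and -1.3 kcal/mol; here it lies at the upper end of that range. What to try on a further reaction of the class: take off 1.8 kcal/mol, allow a margin of 0.7 kcal/mol; at least four cases in five stayed inside that. For this reaction the median correction gives 24.7 kcal/mol, the computed barrier 25.2 kcal/mol: a gap of 0.5 kcal/mol, inside the margin.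

How often such an estimate holds was counted on some computed cases of the class; for further cases it may hold less often.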